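Which bonds change in this azide, and how far apart do the two sides of the step come out?

Start with what sits at the reacting atoms in the drawing: `c1cc(/[CH:1]=[CH:5]/[CH2:9][N:4]=[N+:8]=[N-:3])ccn1>>c1cc([C@@H:1]([N:3]=[N+:8]=[N-:4])[CH:5]=[CH2:9])ccn1`. As drawn, from left to right, this step is a [3,3]-sigmatropic shift of an allylic azide (Winstein rearrangement).

On the left stands an allylic azide. Its methylene end, C9, carries the azide group through N4. At the other end of the allyl chain, C1 carries a pyridine ring, attached at the ring carbon opposite the ring nitrogen, and C1-C5 is drawn as a trans double bond. N3 is the free end of the azide group, and it bears the formal negative charge.

On the right stands an isomer of that molecule, again an allylic azide. The azide group now sits on C1, the carbon with the pyridine ring, and C9 is the terminal methylene of a vinyl group. C1 is a stereocentre in this product, drawn as one of its two mirror forms.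

One new bond appears, N3-C1, and one is gone, N4-C9. C5-C1 drops to a single bond, and C9-C5 rises to a double bond. The azide group has exchanged its ends: N3 is the attached atom on the right, while N4 is the free end and bears the formal negative charge.

Geometries, harmonic frequencies and energies are all computed at B3LYP-D3(BJ)/def2-SVP in the gas phase; throughout this class one molecule becomes another; for both reaction energies the reactant side's energy is taken off the product side's: a difference between the reactant and the product, each at its lowest located minimum. The correction of this step is -0.5 kcal/mol: its reaction energy is 4.1 kcal/mol in electronic energy and 3.6 kcal/mol with zero-point energy. Every vibration keeps some energy even at absolute zero, its zero-point energy; the number of molecules stays the same, so no free motion is traded for vibration: the correction comes from vibrations that have grown stiffer or softer. Across all classes, over 14,077 computed steps in which one molecule becomes another (none larger than 26 non-hydrogen atoms), the corrections have their median at 0.0 kcal/mol; -0.9 kcal/mol to +1.8 kcal/mol holds four in five; a step of an unknown class can go by its electronic reaction energy alone, give or take 1.8 kcal/mol. In this one class 108 steps are counted: median correction -0.5 kcal/mol, four fifths of them between -0.9 kcal/mol and -0.3 kcal/mol; this step's own correction lies inside that range. With the class known, take 0.5 kcal/mol off a further step's electronic reaction energy to get the one with zero-point energy, with a margin of 0.4 kcal/mol (how far that range reaches from its median); a margin here is on the correction alone, not on the reaction energy's own accuracy. This step by the coarser rule: 4.1 kcal/mol unchanged, against 3.6 kcal/mol from the calculation, a gap of 0.5 kcal/mol, inside that rule's margin of 1.8 kcal/mol. The class's rule on this step: 4.1 kcal/mol less 0.5 kcal/mol gives 3.6 kcal/mol, which is the computed value to the tenth; on this step the class's rule is the closer of the two.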